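`C[C:1]1=[C:3](C(F)F)[O:8][C:6](=[O:7])[C:9]1=O`

O8-C6 and C6-C9 are the two bonds that have to break in `C[C:1]1=[C:3](C(F)F)[O:8][C:6](=[O:7])[C:9]1=O>>C[C:1]([C:3](C(F)F)=[O:8])=[C:9]=O.[C-:6]#[O+:7]`, and no bond forms between atoms that were apart in the reactant. The step drawn here, read from left to right, is a loss of carbon monoxide from a furan-2,3-dione to an alpha-oxoketene.

The reactant `C[C:1]1=[C:3](C(F)F)[O:8][C:6](=[O:7])[C:9]1=O` is a five-membered ring of C1, C3, O8, C6 and C9. C1 and C3 share the ring's carbon-carbon double bond. C3 is bonded to the ring oxygen O8, O8 to the carbonyl carbon C6, C6 to a second carbonyl carbon, C9, and C9 back to C1. C6 carries O7 as its carbonyl oxygen, and C9 carries an unlabelled carbonyl oxygen of its own, so the two carbonyl carbons stand side by side in the ring. The two breaking bonds meet at C6. C6 and O7 leave as `[C-]#[O+]`, and what stays is the open chain of `C[C:1](=[C:9]=O)[C:3](=[O:8])C(F)F`, running O8, C3, C1, C9.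

Four further bonds change their order in the same step. O8-C3 rises to a double bond, which makes O8 a ketone oxygen. C6-O7 rises to a triple bond. C9-C1 rises to a double bond, which makes C9 and its oxygen the end of the ketene. C1-C3 drops to a single bond. The drawings give the two ends of the step and this list of changes; they give no sequence among the changes.

The groups at the reacting atoms are few. C1 bears a methyl group and C3 a difluoromethyl group, so both substituents stand on the ring's double bond. Neither stands on an atom of a breaking bond, but each is one atom away: C3 is bonded to O8, an end of O8-C6, and C1 is bonded to C9, an end of C6-C9. C6 and C9 bear nothing beyond their carbonyl oxygens. In the product C3 is the ketone carbon, still carrying the difluoromethyl group, and C1 is the ketene carbon that carries the methyl group and is bonded to C3.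

At B3LYP-D3(BJ)/def2-SVP in the gas phase: electronic energies, counted from the minimum at the reactant end of the path; a bond's progress is the share made of its change in Wiberg bond order between the path's two ends. This step's barrier is 28.7 kcal/mol and its reaction energy +17.9 kcal/mol. At the saddle point O8-C6 measures 2.12 Å (bond order 0.22) and C6-C9 measures 2.06 Å (bond order 0.37). There the two breaking bonds have come 68% of their way on the mean; in its class, 158 steps computed alike, the median is 69% and eight of ten lie between 65% and 74%: this step lies inside that span. These steps split at their median reaction energy, +18.8 kcal/mol: the less uphill half has its saddle points at a median of 67%, the other half at 72%: in this class the bonds have come less far at the saddle points of the less uphill steps; this step is of the less uphill half. Beside two other classes computed alike, from the most downhill on, each with its median reaction energy and the median of how far the bonds have come at its saddle points: 274 steps of the kind a retro-Diels-Alder loss of dinitrogen from a 3,6-dihydropyridazine to a diene: -31.5 kcal/mol, 38%; 162 steps of the kind a [3,3]-sigmatropic rearrangement of an allylic cyanate or thiocyanate to an isocyanate or isothiocyanate: -29.8 kcal/mol, 38%; this step's own class, 158 steps: +18.8 kcal/mol, 69%. Over the steps of this step's class the bond in O8-C6's place is the further along at the saddle point in 78 of every 100, the one in C6-C9's place in 0; in 22 the two are level or no call can be made; in this step O8-C6 is the further along. Eight of ten or more of the steps of this step's class keep within 5 points of its median; allow for as much on a next step of the class; less far the less uphill that next step is.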